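`[N-:4]=[N+:9]=[O:3].COC(=O)[C:6]1=[CH:8]C(=O)C=CC1=O`

Which bonds have to be made and which broken, at O3-C6, N4-C8, O3-N9 and C6-C8, in `[N-:4]=[N+:9]=[O:3].COC(=O)[C:6]1=[CH:8]C(=O)C=CC1=O>>COC(=O)[C@:6]12C(=O)C=CC(=O)[C@H:8]1[N:4]=[N:9][O:3]2`?

The step drawn here, read from left to right, is a 1,3-dipolar cycloaddition of nitrous oxide to an alkene.

O3-C6 and N4-C8 are the two new bonds. Nothing breaks outright: every pair of atoms joined on the left side stays joined on the right. C6-C8 drops to a single bond, and O3-N9 drops to a single bond.

What are the two molecules on the left? One is nitrous oxide, a chain of three atoms: N4 at one end with the formal negative charge, N9 in the middle with the formal positive charge, and O3 at the other end. The other is a six-membered carbon ring with two ketone groups, whose carbons are separated by two ring atoms on either path round the ring. This ring also has two carbon-carbon double bonds, and C6-C8 is one of them.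

What sits at the two reacting carbons? C6 carries the methyl ester group and is bonded to one ketone carbon of the ring. C8 carries one hydrogen and is bonded to the other ketone carbon.

What stands on the right? It is a single molecule with two rings that share C6-C8: the six-membered ring and a new five-membered ring of C6, C8, N4, N9 and O3. In the new ring, N4 and N9 are joined by a double bond, and the drawing has no formal charges. C6 and C8 each have four different neighbours and are drawn as stereocentres.

One set of geometries, optimised at B3LYP-D3(BJ)/def2-SVP, serves both levels; each reaction energy is taken between the separate, relaxed molecules of the two sides; all energies are electronic energies in the gas phase.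

This step's reaction energy is 1.1 kcal/mol at M06-2X/def2-TZVP and -2.2 kcal/mol at ωB97M-V/def2-TZVP: the reaction energy shifts by -3.3 kcal/mol; the two levels give the reaction energy opposite signs.

Over 152 counted steps of this class, the shift has its median at -2.5 kcal/mol; -3.0 kcal/mol to -1.8 kcal/mol holds eight of ten; among those counted, this step lies under that span.

On a further step of the class, take 2.5 kcal/mol off the value at M06-2X/def2-TZVP, and the result estimates that step's reaction energy at ωB97M-V/def2-TZVP, usually to within 0.7 kcal/mol, that span's farthest reach from its median; what the margin covers is the shift's spread among the counted steps, not the error of either level.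

Worked on this step, 1.1 kcal/mol less 2.5 kcal/mol makes -1.4 kcal/mol; the value computed at ωB97M-V/def2-TZVP is -2.2 kcal/mol; the two values lie 0.8 kcal/mol apart, outside the margin.

How often such an estimate holds was counted on some computed cases of the class; for further cases it may hold less often.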